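`CCOC(=O)C[C:5]#[CH:3].C[S:9][OH:2]`

Two bonds have to be made, C5-H2 and C3-S9, and one has to be broken, O2-H2, in this drawing: `CCOC(=O)C[C:5]#[CH:3].C[S:9][OH:2]>>CCOC(=O)C/[CH:5]=[CH:3]/[S@:9](C)=[O:2]`.

The step drawn here, read from left to right, is a syn addition of a sulfenic acid to an alkyne over five centres, giving the vinyl sulfoxide.

On the left stands the alkyne, an ethyl ester whose acid part ends in a terminal triple bond. A methylene links the carbonyl carbon to C5, and C5 is triple-bonded to C3, which carries the one alkyne hydrogen. Its partner is the sulfenic acid, with a methyl group on S9, and S9 carries O2, which carries H2. On the right stands one molecule, the vinyl sulfoxide, with the ethyl ester at one end of the chain. H2 passes from O2 to C5, and S9 is now bonded to C3. C5 holds the former H2 and the methylene, while C3 holds S9 and its own hydrogen. The C5-C3 triple bond of the alkyne is a double bond in the product. On S9 stand the methyl group, C3 and a doubly bonded O2, and the drawing gives S9 one fixed hand. Across the new double bond, S9 stands opposite the methylene and on the same side as H2.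

All energies are electronic energies in the gas phase; the two levels differ in how the energy is computed, not in the structures: the geometries are those of B3LYP-D3(BJ)/def2-SVP; reaction energies are differences between the separate, relaxed molecules of the two sides. The reaction energy of this step is -26.9 kcal/mol at B3LYP-D3(BJ)/def2-SVP, -32.0 kcal/mol at ωB97M-V/def2-TZVP; the shift is -5.1 kcal/mol. In this class, with 289 steps counted, the shift has a median of -4.4 kcal/mol, eight of ten from -5.1 kcal/mol to -2.8 kcal/mol; among those counted, this step lies at the lower end of that span. For a further step in this class, the class's rule gives that step's reaction energy at ωB97M-V/def2-TZVP as the one at B3LYP-D3(BJ)/def2-SVP less 4.4 kcal/mol, usually to within 1.6 kcal/mol, that span's farthest reach from its median; the margin is on the shift between the two levels alone, not on how accurate either level is. Worked on this step, -26.9 kcal/mol less 4.4 kcal/mol makes -31.3 kcal/mol; the value computed at ωB97M-V/def2-TZVP is -32.0 kcal/mol, a gap of 0.7 kcal/mol, inside the margin.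

How often such an estimate holds was counted on some computed cases of the class; for further cases it may hold less often.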